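How do I get from the drawing of this step to its reaction energy, and how far is that figure corrected?

Start with the groups on and next to the reacting atoms, as the drawing has them: `C[C:8]#[N+:7][C-:4](C(F)(F)F)[C:1](C)=[O:5]>>C[c:8]1[n:7][c:4](C(F)(F)F)[c:1](C)[o:5]1`. As drawn, from left to right, this step is a ring closure of a C-acyl nitrile ylide to an oxazole.

On the left stands one open-chain molecule. A methyl group sits on C8, the nitrile carbon. C1 is the carbonyl carbon, O5 is its oxygen, and C1 carries a methyl group as well. C4, next to C1, bears the trifluoromethyl group. The reactant has formal charges on two neighbouring atoms: plus on N7 and minus on C4.

On the right stands one molecule again, a five-membered ring. The new bond is C8-O5, which joins the carbonyl oxygen to the nitrile carbon and closes the ring. N7 and C4 carry no formal charge in the product. The drawing shows no connection between labelled atoms that is gone, and the other changes are changes of bond order. C1-O5 drops to a single bond. C4-C1 rises to a double bond. C8-N7, a triple bond in the reactant, is a double bond in the ring when that ring is written with localized bonds.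

The geometries, the harmonic frequencies and the energies all come from one level, B3LYP-D3(BJ)/def2-SVP in the gas phase; the class is one in which one molecule becomes another; each reaction energy is the difference between the reactant and the product, each at its lowest located minimum: what the product side has, less what the reactant side has. This step's reaction energy is -41.0 kcal/mol in electronic energy and -38.5 kcal/mol with zero-point energy: a correction of +2.5 kcal/mol. Every vibration keeps some energy even at absolute zero, its zero-point energy, and the correction is the change of that energy; no molecule is gained or lost here, so the correction reflects stiffer or softer vibrations, not more or fewer of them. Taking every class together, over 17,607 computed steps in which one molecule becomes another, none larger than 26 non-hydrogen atoms, the middle one of the corrections is 0.0 kcal/mol; four in five stay between -0.9 kcal/mol and +1.9 kcal/mol; for a step whose class is not counted, that gives the rule by the count of molecules: the electronic reaction energy as it stands, margin 1.9 kcal/mol. Taken by itself, this class has 54 counted steps with a median correction of +2.2 kcal/mol, and +1.8 kcal/mol to +2.5 kcal/mol holds four in five; this step's own correction lies at the upper end of that range. For a further step of the class: add 2.2 kcal/mol to its electronic reaction energy to obtain the one with zero-point energy; margin 0.4 kcal/mol, that range's farthest reach from its median, which covers at least four in five of the counted steps; what the margin covers is the correction's spread, not the error of a reaction energy. This step by the count of molecules: -41.0 kcal/mol unchanged, against -38.5 kcal/mol from the calculation, a gap of 2.5 kcal/mol, outside the count's margin of 1.9 kcal/mol. With the class's median instead, -41.0 kcal/mol plus 2.2 kcal/mol makes -38.8 kcal/mol, 0.3 kcal/mol away from the computed -38.5 kcal/mol, inside the class's margin of 0.4 kcal/mol; of the two the class's rule lands nearer. This step's electronic reaction energy is better taken from ωB97M-V/def2-TZVP, which on the same geometries gives -48.1 kcal/mol.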